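What does one group on the acyl carbon, ethyl in one member and methoxy in the other, do to the barrier of this ring-forming step and to its transition state? The ethyl member is `CCC(=O)[N-:8][N+:3](C)=[CH2:7].FC(F)(F)OC[C:5]#[CH:2]>>CCC(=O)[N:8]1[N:3](C)[CH2:7][CH:2]=[C:5]1COC(F)(F)F`, and the methoxy member is `COC(=O)[N-:8][N+:3](C)=[CH2:7].FC(F)(F)OC[C:5]#[CH:2]>>COC(=O)[N:8]1[N:3](C)[CH2:7][CH:2]=[C:5]1COC(F)(F)F`. Both share the partner `[CH:2]#[C:5]COC(F)(F)F`, with its triple bond between C5 and C2.

Read from the drawings, C7-C2 and N8-C5 form, and the product holds a five-membered ring. C7-N3 drops to a single bond, and C2-C5 goes from a triple to a double bond. The varied group stands on the carbonyl carbon. That carbon is bonded to N8, an atom that gains a bond. The group therefore sits on no reacting atom: its carbon neighbour is the atom next to one. Two questions open up. How high is the barrier in each member, and what happens at the transition state?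

Unless something else is named, an energy here is an electronic energy at ωB97M-V/def2-TZVP on geometries from B3LYP-D3(BJ)/def2-SVP in the gas phase and a barrier is counted from the separated molecules. Counted this way, from the methoxy member to the ethyl member the barrier in electronic energy above the separated molecules at ωB97M-V/def2-TZVP//B3LYP-D3(BJ)/def2-SVP in the gas phase goes up by 7.7 kcal/mol, from 3.0 kcal/mol to 10.7 kcal/mol.

Now the transition states. By bond order is meant the Wiberg bond order in the IAO basis, at B3LYP-D3(BJ)/def2-SVP. As for their position on the path, the transition state is early in both members. How does N8-C5, the new bond at the atom beside the acyl carbon, compare between the two members? And how does C7-C2, on the other side of the forming ring, compare? Set side by side, the two members are about the same in the C7-C2 distance, the N8-C5 distance, the mean share of their change in bond order that the two forming bonds have made and the synchronicity, all at the transition state.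

Where does the step end for each member? Between the separated molecules and the ring, the reaction energy in electronic energy between the separate, relaxed molecules of the two sides at ωB97M-V/def2-TZVP//B3LYP-D3(BJ)/def2-SVP in the gas phase for the ethyl member, -67.7 kcal/mol, is higher than that for the methoxy member, -70.5 kcal/mol.

One last look goes to the barrier of each member: the barrier in electronic energy above the separated molecules at B3LYP-D3(BJ)/def2-SVP in the gas phase for the ethyl member, 4.2 kcal/mol, is higher than that for the methoxy member, -2.2 kcal/mol.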